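`CC(C)O[C:6]1=[CH:9][C@H:8](C)[S:4](=O)(=O)[CH2:7]1`

An isopropoxy group sits on C6, one end of the ring double bond, with its oxygen bonded directly to that carbon. C9, the other end of the double bond, carries one hydrogen. Next to C9 stands C8, which carries a methyl group and one hydrogen and is a stereocentre. C7 is a methylene carbon with two hydrogens, joined to C6 on one side and to S4 on the other. S4 carries two doubly bonded oxygens and is joined to both C7 and C8. The whole molecule is `CC(C)OC1=C[C@H](C)S(=O)(=O)C1`, labelled `CC(C)O[C:6]1=[CH:9][C@H:8](C)[S:4](=O)(=O)[CH2:7]1`. Its ring has five members: four carbons and one sulfur.

The step is written `CC(C)O[C:6]1=[CH:9][C@H:8](C)[S:4](=O)(=O)[CH2:7]1>>CC(C)O[C:6](/[CH:9]=[CH:8]/C)=[CH2:7].O=[S:4]=O`. The sulfur leaves the ring with both of its oxygens: C8-S4 breaks and C7-S4 breaks, C8-C9 rises to a double bond, C6-C7 rises to a double bond, and C9-C6 drops to a single bond. No bond appears between atoms that were unconnected in the reactant.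

The ring is gone from the products. One of them is the open chain `C=C(/C=C/C)OC(C)C`, a diene labelled `CC(C)O[C:6](/[CH:9]=[CH:8]/C)=[CH2:7]`. The other is sulfur dioxide, `O=[S:4]=O`, which holds S4. The carbon chain of the diene runs C7, C6, C9, C8, and then the methyl carbon. The isopropoxy group stays on C6, an inner carbon of the diene, and C7 is now its methylene end. The methyl group stays on C8, at the opposite end of the diene. C8 is no longer a stereocentre, and the double bond between C8 and C9 is drawn trans, with C6 and the methyl group on opposite sides.

As drawn, this reaction is a cheletropic loss of sulfur dioxide from a 3-sulfolene to a diene; a card of that class is counted over 36 such reactions that we have computed ourselves, each with a path that joins its two ends; all of them are computed here along the path that forms the new stereogenic double bond in the (E) form, start from a 3-sulfolene with groups at position 2 or 5 and at position 3 or 4, and vary in the group on a double-bond carbon of 3-sulfolene, with a fixed methyl group on the saturated ring carbon on the far side of the double bond. Energies are electronic energies at ωB97M-V/def2-TZVP//B3LYP-D3(BJ)/def2-SVP in the gas phase; a barrier counts from the minimum at the reactant end of the path. On the card the middle eight tenths of the barriers run from 31.3 kcal/mol to 33.3 kcal/mol, around a median of 32.4 kcal/mol. The card's test on itself: each member is left out in turn and given the median of the others; the mean absolute error is 0.7 kcal/mol, and 97% of the estimates lie within two kcal/mol. For this reaction the estimate, the median of the other members, is 32.5 kcal/mol. Calculated, the barrier is 28.8 kcal/mol. Against the card's middle eight tenths this barrier lies under the span's lower end. The estimate is 3.7 kcal/mol too high; this miss is larger than the card's mean error, 0.7 kcal/mol. At the saddle point, for C8-S4 eight of ten of the card's reactions have 2.42 Å to 2.48 Å, the card estimates 2.46 Å, and the calculation gives 2.40 Å; for C7-S4 eight of ten of the card's reactions have 2.10 Å to 2.20 Å, the card estimates 2.14 Å, and the calculation gives 2.03 Å. Judged by how far the bond changes have come, the transition state is central.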